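How high is the barrier for `CO[c:4]1[cH:1][cH:9]o[cH:5]1.Fc1cccc(C[CH:6]=[O:2])c1>>CO[C:4]1=[CH:1][C@@H:9]2O[C@H:5]1[C@H:6](Cc1cccc(F)c1)[O:2]2`, and what does its transition state look like?

On first seeing these structures, the forecaster thought the aldehyde would be a poor reactant, with no withdrawing group on its carbonyl. It reasoned that the fluorophenyl ring would be too remote to polarise that carbonyl much.

Before we follow that line any further, let us pin down what the drawing itself tells us. As drawn, from left to right, this step is a hetero-Diels-Alder reaction of a diene with a heterodienophile. Partner A is `CO[c:4]1[cH:1][cH:9]o[cH:5]1`, which bears C1, C4, C5 and C9, and partner B is `[O:2]=[CH:6]Cc1cccc(F)c1`, which bears O2 and C6. Now go round the atoms slowly, and look back at the drawing if you lose track. The methoxy group sits on C4, which has C5 on one side and C1 on the other. C5 and C9 flank the ring oxygen. C5 bonds to the aldehyde carbon C6 and C9 bonds to the aldehyde oxygen O2, so C5-C6 and C9-O2 are the two bonds that form. The ring oxygen then bridges C5 and C9. In the drawn product C4-C1 rises to a double bond, while C5-C4, C1-C9 and C6-O2 each drop to a single bond. Those are the changes to keep in view.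

The forecaster reasoned that partner A would have to give up its ring stabilisation to react. It expected that cost to come on top of the weak carbonyl, and it guessed a barrier to match. The forecaster thought the methoxy group on C4 would raise the electron density mainly at C5. It reasoned that C5 would attack the electrophilic carbon C6, and that O2 would close onto C9 only as charge separation developed. The forecaster expected C5-C6 to be fairly short at the transition state, with C9-O2 still long. The forecaster judged that the product would be at best weakly exothermic, and it concluded that the transition state would lie late on the path.

Now we leave the forecast and open the calculation, one item at a time. You will want the geometry in hand before any energy. The calculated path is the endo one, with the reacting atoms forming a ring of six atoms at the transition state.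

Start with the carbon-carbon bond. The optimised transition state has C5-C6 at 1.85 Å at the transition state. The forecast of 2.02 Å for C5-C6 came out 0.17 Å too long. For scale, the finished molecule has C5-C6 at 1.57 Å at the product end of the path.

Next comes the carbon-oxygen bond. The same optimised structure has C9-O2 at 2.07 Å at the transition state. The forecast of 2.35 Å for C9-O2 came out 0.28 Å too long. For scale again, the finished molecule has C9-O2 at 1.45 Å at the product end of the path.

Lengths are one measure of progress, and bond orders are another. Bond orders are Wiberg bond orders in the IAO basis and charges are IAO charges, at B3LYP-D3(BJ)/def2-SVP. The saddle point carries C5-C6 with a bond order of 0.61 at the transition state and C9-O2 with a bond order of 0.33. Around the old ring it carries C4-C1 with a bond order of 1.48, C5-C4 with a bond order of 1.14 and C1-C9 with a bond order of 1.28. The old carbonyl appears as C6-O2 with a bond order of 1.35. How far have the new bonds come? C5-C6 has made 64% of its change in bond order, and C9-O2 has made 36% of its change in bond order. C5-C6 is further along than C9-O2 at the transition state. On average the two forming bonds stand at 50% of their change in bond order at the transition state, and the blind forecast that the transition state would be late does not hold: this is a central transition state. The path runs in one stage.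

Charge is the next thing to look at. Partner A has given up 0.33 e of charge at the transition state, and partner B has taken up 0.33 e of charge at the transition state. At the carbonyl oxygen the path carries -0.38 e on O2 at the reactant end of the path and -0.52 e on O2 at the transition state. At the carbonyl carbon it carries 0.27 e on C6 at the reactant end of the path and 0.15 e on C6 at the transition state.

Energies come next. Energies are given in electronic energy at ωB97M-V/def2-TZVP//B3LYP-D3(BJ)/def2-SVP in the gas phase and a barrier is counted from the separated molecules, unless something else is named. Take the frontier orbitals of the pair. Partner A carries the HOMO of partner A at -5.8 eV at B3LYP-D3(BJ)/def2-SVP, and partner B carries the LUMO of partner B at -1.2 eV at B3LYP-D3(BJ)/def2-SVP. The gap from the HOMO of partner B to the LUMO of partner A at B3LYP-D3(BJ)/def2-SVP, 7.2 eV, is larger than the gap from the HOMO of partner A to the LUMO of partner B at B3LYP-D3(BJ)/def2-SVP, 4.6 eV.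

What does it cost to bring the two molecules into shape, and what do they get back? The 27.5 kcal/mol of electronic energy to distort partner A, the 20.9 kcal/mol of electronic energy to distort partner B and the electronic interaction energy of -33.2 kcal/mol between them add up to the barrier of 15.2 kcal/mol in electronic energy above the separated molecules at B3LYP-D3(BJ)/def2-SVP in the gas phase. The electronic distortion energy of partner B at B3LYP-D3(BJ)/def2-SVP in the gas phase, 20.9 kcal/mol, is smaller than that of partner A, 27.5 kcal/mol.

Across the whole step the calculation reaches a reaction energy that comes to -6.4 kcal/mol in electronic energy between the separate, relaxed molecules of the two sides at ωB97M-V/def2-TZVP//B3LYP-D3(BJ)/def2-SVP in the gas phase. Last comes the climb you asked about, for which the calculation delivers a barrier that comes to 17.8 kcal/mol in electronic energy above the separated molecules at ωB97M-V/def2-TZVP//B3LYP-D3(BJ)/def2-SVP in the gas phase. The blind forecast of 27.0 kcal/mol for the barrier in electronic energy above the separated molecules at ωB97M-V/def2-TZVP//B3LYP-D3(BJ)/def2-SVP in the gas phase came out 9.2 kcal/mol too high.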